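I start with what is drawn: `Fc1cccc([N:8]=[N+:4]=[N-:6])c1.C[C:5]#[C:3]C(F)F>>C[c:5]1[n:6][n:4][n:8](-c2cccc(F)c2)[c:3]1C(F)F`. N8 carries a meta-fluorophenyl ring. C5 of the alkyne carries a methyl group. C3 carries a difluoromethyl group. Two bonds form, N8-C3 and N6-C5. The product holds a five-membered ring with three nitrogens in a row, and I see the aryl ring and the difluoromethyl group on neighbouring ring atoms.

The step drawn here, read from left to right, is a 1,3-dipolar cycloaddition of an azide to an alkyne.

Now I go through what a forecaster made of these structures. The forecaster reasoned that the difluoromethyl group would lower the alkyne's empty orbital somewhat. It reasoned that the methyl group would do little. The forecaster judged that the meta fluorine would have a mild net effect. The forecaster pictured the aryl group on N8 near the difluoromethyl group on C3. It expected that closeness to add some cost. The forecaster expected only mild activation overall, and it expected a barrier above that of a terminal alkyne. For the energy of the whole step, the forecaster reasoned that one carbon-carbon pi bond and one nitrogen-nitrogen pi bond would give way to two new carbon-nitrogen sigma bonds. It reasoned that the new ring would repay the lost azide dipole. The forecaster expected a strongly exothermic step.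

I commit to one convention before any number. From here on, unless the sentence names something else, read every energy as electronic energy at ωB97M-V/def2-TZVP on geometries from B3LYP-D3(BJ)/def2-SVP in the gas phase and every barrier as measured from the complex of the two partners.

My starting point is the bare electronic energy. The calculation gives a barrier of 24.7 kcal/mol above the complex of the two partners, in electronic energy at ωB97M-V/def2-TZVP//B3LYP-D3(BJ)/def2-SVP in the gas phase. The blind forecast of 24.0 kcal/mol for the barrier in electronic energy above the complex of the two partners at ωB97M-V/def2-TZVP//B3LYP-D3(BJ)/def2-SVP in the gas phase came out 0.7 kcal/mol too low, which counts as a hit.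

I go on to the other kinds of energy. Zero-point energy comes next, and I get a barrier of 24.7 kcal/mol above the complex of the two partners, in electronic energy with zero-point energy at ωB97M-V/def2-TZVP//B3LYP-D3(BJ)/def2-SVP in the gas phase. Enthalpy brings a barrier of 23.7 kcal/mol above the complex of the two partners, in enthalpy at ωB97M-V/def2-TZVP//B3LYP-D3(BJ)/def2-SVP in the gas phase. Free energy brings a barrier of 27.1 kcal/mol above the complex of the two partners, in free energy (harmonic, 1 atm) at ωB97M-V/def2-TZVP//B3LYP-D3(BJ)/def2-SVP in the gas phase.

Low modes need a word: after Grimme, each vibration's entropy lies between that of a harmonic oscillator and that of a free rotor, the softer vibrations sit closer to the rotor, and zero-point energy and enthalpy stay harmonic. That treatment yields a barrier of 26.0 kcal/mol above the complex of the two partners, in free energy (low modes after Grimme, 1 atm) at ωB97M-V/def2-TZVP//B3LYP-D3(BJ)/def2-SVP in the gas phase.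

The standard state is my last switch of this kind. The harmonic treatment then yields a barrier of 27.1 kcal/mol above the complex of the two partners, in free energy (harmonic, 1 M) at ωB97M-V/def2-TZVP//B3LYP-D3(BJ)/def2-SVP in the gas phase. The low-mode treatment yields a barrier of 26.0 kcal/mol above the complex of the two partners, in free energy (low modes after Grimme, 1 M) at ωB97M-V/def2-TZVP//B3LYP-D3(BJ)/def2-SVP in the gas phase.

Now I keep the geometries and change the level. With the saddle point and the minima on both sides kept as optimised at B3LYP-D3(BJ)/def2-SVP, the barrier in electronic energy above the complex of the two partners in the gas phase comes to 20.8 kcal/mol at B3LYP-D3(BJ)/def2-SVP, 25.9 kcal/mol at M06-2X/6-311+G(d,p), 27.2 kcal/mol at M06-2X/def2-TZVP and 24.7 kcal/mol at ωB97M-V/def2-TZVP. Against the geometry's own level, in electronic energy in the gas phase, the change from B3LYP-D3(BJ)/def2-SVP to M06-2X/6-311+G(d,p)//B3LYP-D3(BJ)/def2-SVP raises the barrier, counted from the complex of the two partners, by 5.1 kcal/mol. In electronic energy in the gas phase, the change from B3LYP-D3(BJ)/def2-SVP to M06-2X/def2-TZVP//B3LYP-D3(BJ)/def2-SVP raises the barrier, counted from the complex of the two partners, by 6.4 kcal/mol.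

Continuum solvent is my last check. At B3LYP-D3(BJ)/def2-SVP, in electronic energy, a conductor-like polarizable continuum model of acetonitrile in place of the gas phase moves the barrier, counted from the complex of the two partners, by 0.8 kcal/mol: the two values count as about the same. I stay with that solvent and swap the model: at B3LYP-D3(BJ)/def2-SVP, in electronic energy, the SMD (solvation model based on density) continuum model of acetonitrile in place of the gas phase moves the barrier, counted from the complex of the two partners, by 0.1 kcal/mol: the two values count as about the same. I turn to the other solvent. At B3LYP-D3(BJ)/def2-SVP, in electronic energy, a conductor-like polarizable continuum model of toluene in place of the gas phase moves the barrier, counted from the complex of the two partners, by 0.4 kcal/mol: the two values count as about the same. Again I swap the model: at B3LYP-D3(BJ)/def2-SVP, in electronic energy, the SMD (solvation model based on density) continuum model of toluene in place of the gas phase moves the barrier, counted from the complex of the two partners, by 0.5 kcal/mol: the two values count as about the same.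

That leaves where the step leads. The step shows a -61.3 kcal/mol reaction energy between the minima at the two ends of the path, in electronic energy at B3LYP-D3(BJ)/def2-SVP in the gas phase. The path closes on a -63.9 kcal/mol reaction energy between the minima at the two ends of the path, in electronic energy at ωB97M-V/def2-TZVP//B3LYP-D3(BJ)/def2-SVP in the gas phase. The blind forecast of -55.0 kcal/mol for the reaction energy in electronic energy between the minima at the two ends of the path at ωB97M-V/def2-TZVP//B3LYP-D3(BJ)/def2-SVP in the gas phase came out 8.9 kcal/mol too high.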